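`N#C[C:9]#[N+:7][O-:8].O=[N+]([O-])/[CH:4]=[CH:6]/C(F)(F)F`

Two bonds have to be made, C9-C6 and O8-C4, and as drawn none has to be broken. The partners are `N#C[C:9]#[N+:7][O-:8]`, in which C9 carries a cyano group and O8 a formal negative charge, and `O=[N+]([O-])/[CH:4]=[CH:6]/C(F)(F)F`, in which C4 carries the nitro group and C6 the trifluoromethyl group.

What else changes in the drawing? The triple bond C9-N7 drops to a double bond. The double bond C6-C4 drops to a single bond. The outcome is `N#C[C:9]1=[N:7][O:8][C@@H:4]([N+](=O)[O-])[C@@H:6]1C(F)(F)F`, a ring of five atoms with the nitro group on the carbon next to the ring oxygen and the trifluoromethyl group on the carbon next to C9.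

What does the saddle point look like? There the reacting atoms C9, N7, O8, C4 and C6 form a ring of five atoms. This structure and the minima on both sides of it were optimised at B3LYP-D3(BJ)/def2-SVP in the gas phase. Every other level named below is a single point on those structures.

How high is the barrier, and how does its value depend on the level named beside it? A convention comes before any value: what follows is electronic energy at B3LYP-D3(BJ)/def2-SVP in the gas phase wherever nothing else is named, with each barrier counted from the separated molecules.

What does leaving out the dispersion term do, with basis set unchanged? In the calculation, going from B3LYP-D3(BJ)/def2-SVP to B3LYP/def2-SVP//B3LYP-D3(BJ)/def2-SVP, in electronic energy in the gas phase, raises the barrier, counted from the separated molecules, by 7.0 kcal/mol.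

What does exchanging the hybrid for another one do, again with the basis set kept? Here going from B3LYP-D3(BJ)/def2-SVP to PBE0-D3(BJ)/def2-SVP//B3LYP-D3(BJ)/def2-SVP, in electronic energy in the gas phase, moves the barrier, counted from the separated molecules, by 0.0 kcal/mol, which counts as about the same.

And with the triple-zeta basis set? For this saddle point, going from B3LYP-D3(BJ)/def2-SVP to PBE0-D3(BJ)/def2-TZVP//B3LYP-D3(BJ)/def2-SVP, in electronic energy in the gas phase, raises the barrier, counted from the separated molecules, by 2.8 kcal/mol.

One level remains, in the same triple-zeta basis set. On the same structures, going from B3LYP-D3(BJ)/def2-SVP to ωB97M-V/def2-TZVP//B3LYP-D3(BJ)/def2-SVP, in electronic energy in the gas phase, raises the barrier, counted from the separated molecules, by 3.5 kcal/mol.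

Which barriers stand at the ends of these shifts? The starting value is a barrier of 9.4 kcal/mol in electronic energy above the separated molecules at B3LYP-D3(BJ)/def2-SVP in the gas phase. The single point taken next yields a barrier of 16.5 kcal/mol in electronic energy above the separated molecules at B3LYP/def2-SVP//B3LYP-D3(BJ)/def2-SVP in the gas phase. Then comes a barrier of 9.4 kcal/mol in electronic energy above the separated molecules at PBE0-D3(BJ)/def2-SVP//B3LYP-D3(BJ)/def2-SVP in the gas phase. The fourth value is a barrier of 12.2 kcal/mol in electronic energy above the separated molecules at PBE0-D3(BJ)/def2-TZVP//B3LYP-D3(BJ)/def2-SVP in the gas phase. The list of barriers closes with a barrier of 12.9 kcal/mol in electronic energy above the separated molecules at ωB97M-V/def2-TZVP//B3LYP-D3(BJ)/def2-SVP in the gas phase.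

What does each level give for the energy of the whole step? At the geometry's own level the computed value is a reaction energy of -39.9 kcal/mol in electronic energy between the separate, relaxed molecules of the two sides at B3LYP-D3(BJ)/def2-SVP in the gas phase. The single points, in the same order of levels, start with a reaction energy of -33.3 kcal/mol in electronic energy between the separate, relaxed molecules of the two sides at B3LYP/def2-SVP//B3LYP-D3(BJ)/def2-SVP in the gas phase. Next stands a reaction energy of -46.7 kcal/mol in electronic energy between the separate, relaxed molecules of the two sides at PBE0-D3(BJ)/def2-SVP//B3LYP-D3(BJ)/def2-SVP in the gas phase. After it comes a reaction energy of -43.5 kcal/mol in electronic energy between the separate, relaxed molecules of the two sides at PBE0-D3(BJ)/def2-TZVP//B3LYP-D3(BJ)/def2-SVP in the gas phase. The remaining value is a reaction energy of -49.4 kcal/mol in electronic energy between the separate, relaxed molecules of the two sides at ωB97M-V/def2-TZVP//B3LYP-D3(BJ)/def2-SVP in the gas phase.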